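`CC[S@+:4]([CH2:5][CH3:1])[CH-:7]c1c(F)c(F)c(F)c(F)c1F`

Which groups sit at the reacting atoms? Start with the sulfur: S4 bears a positive formal charge and two ethyl groups. C5 is the methylene end of one of those ethyl groups, and C1 is its methyl end, with H1 as one of its three hydrogens. Next to S4 stands C7, which bears a negative formal charge and a pentafluorophenyl ring.

Written with its labels, the step is `CC[S@+:4]([CH2:5][CH3:1])[CH-:7]c1c(F)c(F)c(F)c(F)c1F>>[CH2:1]=[CH2:5].CC[S:4][CH2:7]c1c(F)c(F)c(F)c(F)c1F`.

As drawn, from left to right, this step is an alpha',beta elimination of a free sulfonium ylide over five centres, the ylide carbon taking the beta hydrogen, giving an alkene and a sulfide.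

What do you have on each side? On the left stands one molecule, the ylide `CC[S+:4]([CH-:7]c1c(F)c(F)c(F)c(F)c1F)[CH2:5][CH3:1]`. On the right stand two. One is ethene, `[CH2:1]=[CH2:5]`, whose two carbons are C1 and C5. The other is the sulfide `CC[S:4][CH2:7]c1c(F)c(F)c(F)c(F)c1F`, with S4 now bonded to an ethyl group and to C7, which has become a methylene carbon attached to the pentafluorophenyl ring.

Which bond is new? H1-C7 forms, and the hydrogen that stood on C1 now stands on C7. Which bonds are gone? H1-C1 breaks, and C5-S4 is lost as well, which parts the two carbons of ethene from the sulfur. C1-C5, a single bond on the left, rises to a double bond on the right. What of the formal charges on S4 and C7? Both are gone, and each product is neutral as drawn.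

Geometries, harmonic frequencies and energies are all computed at B3LYP-D3(BJ)/def2-SVP in the gas phase; throughout this class one molecule becomes two; each reaction energy is the difference between the separate, relaxed molecules of the two sides: what the product side has, less what the reactant side has.

A correction of -1.6 kcal/mol leads from this step's reaction energy of -18.5 kcal/mol in electronic energy to -20.1 kcal/mol with zero-point energy.

Every vibration keeps some energy even at absolute zero, its zero-point energy; where one molecule splits, some of its vibrations turn into translation and rotation of the two parts, which takes from the product side's zero-point energy.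

For the 8,144 computed steps of whatever class in which one molecule becomes two, the largest with 24 non-hydrogen atoms, -3.8 kcal/mol is the median correction, and from -5.0 kcal/mol to -2.4 kcal/mol lie four in five; where no class is known, take 3.8 kcal/mol off the electronic reaction energy and keep a margin of 1.4 kcal/mol.

Within the class, over 50 counted steps, the correction has its median at -1.2 kcal/mol; -1.7 kcal/mol to -1.0 kcal/mol holds four of five; this step lies inside that range.

To estimate the reaction energy with zero-point energy of a further step of this class, take 1.2 kcal/mol off its electronic reaction energy and allow 0.5 kcal/mol (how far that range reaches from its median); such a margin covers the correction alone and says nothing of how accurate either reaction energy is.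

On this step, by the count of molecules alone, -18.5 kcal/mol less 3.8 kcal/mol gives -22.3 kcal/mol, 2.2 kcal/mol from the computed -20.1 kcal/mol: outside the count's margin of 1.4 kcal/mol.

The class's rule on this step: -18.5 kcal/mol less 1.2 kcal/mol gives -19.7 kcal/mol, 0.4 kcal/mol from the computed -20.1 kcal/mol, inside the class's margin of 0.5 kcal/mol; on this step the class's rule is the closer of the two.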